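Study note on one step. What the forecaster could see: the structures, the bonds that change, the level, the medium and what was asked. What it could not see: any number of the calculation.

The step as drawn: `FC(F)(F)O[C:4](/[CH:3]=[CH:9]/CCC[CH:7]=[CH2:6])=[CH2:2]>>FC(F)(F)O[C:4]1=[CH:3][C@@H:9]2CCC[C@@H:7]2[CH2:6][CH2:2]1`.

The step drawn here, read from left to right, is an intramolecular Diels-Alder reaction.

Reading the drawing, C2 is double-bonded to C4, C4 is singly bonded to C3, and C3 is double-bonded to C9. C4 also carries the trifluoromethoxy group. Three methylene groups link C9 to C7, and C7 is double-bonded to the terminal carbon C6. C9-C7 forms and C2-C6 forms. C3-C4 rises to a double bond; C9-C3 drops to a single bond; C4-C2 drops to a single bond; C7-C6 drops to a single bond. The product as drawn has a six-membered ring fused to a five-membered ring, and the trifluoromethoxy group stays on a ring alkene.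

Now the forecaster's route to a barrier. The forecaster reasoned that the reaction would be only mildly polarized. The trifluoromethoxy group was thought to be a weak donor into the diene. The forecaster judged the terminal alkene to be unactivated. It reasoned that charge transfer would give the step little help. The forecaster expected some cost from bringing the three-carbon chain into a five-membered ring at the saddle point. The forecaster concluded that the barrier would be that of an essentially thermal cycloaddition with little activation, plus that cost.

The forecaster then turned to the two forming bonds. It reasoned that the tether would pull C9 and C7 toward each other. It expected C9-C7 to be noticeably the shorter of the two, and it expected C2-C6 to span the greater distance. The forecaster assumed that both distances would stay remote from final single-bond lengths. It also assumed that the pi bonds of the diene and the dienophile would be only partly reorganized. The forecaster concluded that the transition state would be central.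

Now the calculation, starting with the nature of the path. The path runs in one stage. The saddle point carries a single imaginary frequency of 494i cm-1. The transition state has the cis shape: the two atoms on C9 and C7 that lie in neither ring stand on the same side of the bond between them, and the ring fusion is cis.

Next, the geometry of the forming bonds. The optimised structure has a C9-C7 distance of 2.33 Å at the transition state. The forecast of 2.15 Å for C9-C7 was 0.18 Å too short. The peripheral bond comes with a C2-C6 distance of 2.18 Å. The forecast of 2.35 Å for C2-C6 was 0.17 Å too long. For scale, the path ends with a C9-C7 distance of 1.55 Å at the product end of the path and a C2-C6 distance of 1.53 Å. In the imaginary mode itself, of the stretching of the two forming bonds in the imaginary mode, C2-C6 makes up 59%.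

Then the energy. Energies are given in electronic energy at ωB97M-V/def2-TZVP//B3LYP-D3(BJ)/def2-SVP in the gas phase, unless something else is named, and a barrier is counted from the reactant at its lowest located minimum. A quick check on the medium comes from two continuum models. Going from the gas phase to the SMD (solvation model based on density) continuum model of toluene at B3LYP-D3(BJ)/def2-SVP, in electronic energy, moves the barrier, counted from the reactant at its lowest located minimum, by 0.1 kcal/mol, which counts as about the same. Going from the gas phase to the SMD (solvation model based on density) continuum model of acetonitrile at B3LYP-D3(BJ)/def2-SVP, in electronic energy, moves the barrier, counted from the reactant at its lowest located minimum, by 0.3 kcal/mol, which counts as about the same. Back to the gas phase and the full set of methods. The barrier in electronic energy above the reactant at its lowest located minimum in the gas phase, always with the saddle point and the minima on both sides as optimised at B3LYP-D3(BJ)/def2-SVP, comes to 21.3 kcal/mol at B3LYP-D3(BJ)/def2-SVP, 27.7 kcal/mol at B3LYP/6-31G(d), 20.6 kcal/mol at B3LYP-D3(BJ)/6-31G(d), 28.8 kcal/mol at ωB97X-D/def2-TZVP and 27.6 kcal/mol at ωB97M-V/def2-TZVP. The blind forecast of 27.0 kcal/mol for the barrier in electronic energy above the reactant at its lowest located minimum at ωB97M-V/def2-TZVP//B3LYP-D3(BJ)/def2-SVP in the gas phase was 0.6 kcal/mol too low, which counts as a hit. Between the two ends of the step stands a -39.0 kcal/mol reaction energy in electronic energy between the separate, relaxed molecules of the two sides at ωB97M-V/def2-TZVP//B3LYP-D3(BJ)/def2-SVP in the gas phase.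

Last question: how far along the path does the saddle point lie? The charges are IAO charges and the bond orders are of Wiberg's kind, in the IAO basis, at B3LYP-D3(BJ)/def2-SVP. The two new bonds appear as C9-C7 with a bond order of 0.31 at the transition state and C2-C6 with a bond order of 0.40. Three further bonds appear as C9-C3 with a bond order of 1.50, C4-C2 with a bond order of 1.45 and C7-C6 with a bond order of 1.53. The remaining bond stands with C3-C4 with a bond order of 1.35. C9-C7 stands at 32% of its change in bond order, and C2-C6 stands at 40% of its change in bond order. Beside these sits a synchronicity of 0.88 at the transition state. The two forming bonds have made 36% of their change in bond order on average at the transition state. The blind forecast that the transition state would be central does not hold: this is an early transition state.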